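`CC/[C:6](C)=[S+:5]/[O-:2].COC(=O)[CH:9]=[CH2:7]>>CC[C@@:6]1(C)[S:5][O:2][C@@H:9](C(=O)OC)[CH2:7]1`

`CC(C)/[C:6](C)=[S+:5]/[O-:2].COC(=O)[CH:9]=[CH2:7]>>COC(=O)[C@H:9]1[O:2][S:5][C@@:6](C)(C(C)C)[CH2:7]1`

As drawn, from left to right, either reaction is a 1,3-dipolar cycloaddition of a sulfine (a thiocarbonyl oxide) to an alkene.

What stays the same in both reactions is the alkene, methyl acrylate: C7 is its terminal methylene carbon, and C9, its other alkene carbon, carries the methoxycarbonyl group. The core of the sulfine is common to the ethyl member and the isopropyl member as well, with C6 doubly bonded to S5 and S5 singly bonded to O2; S5 bears a formal positive charge and O2 a formal negative one. C6 also carries a methyl group in each member. Two bonds form in each reaction: C6-C7 and O2-C9. C6-S5 drops to a single bond, and so does C7-C9. The one group that is changed stands directly on C6, an atom that receives a new bond: it is an ethyl group in the ethyl member and an isopropyl group in the isopropyl member. Each product is a neutral five-membered ring made up of C6, S5, O2, C9 and C7, with sulfur bonded directly to oxygen. Each is drawn as a single stereoisomer, with stereocentres at C6 and C9.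

Every barrier below is computed at B3LYP-D3(BJ)/def2-SVP in the gas phase; no lower barrier is named where the two lie within 1.0 kcal/mol; the geometries come from B3LYP-D3(BJ)/def2-SVP for both kinds of energy, the harmonic frequencies from the same level; for either member a barrier is the height above the separated molecules; the free energies are for 298.15 K, each molecule taken as an ideal gas at 1 atm; from two separated molecules a barrier in free energy also counts the free motion that is lost when the two move as one at the saddle point, which the electronic energy leaves out. In electronic energy, the ethyl member has a barrier of 7.4 kcal/mol and the isopropyl member one of 7.9 kcal/mol: 0.5 kcal/mol apart, and so too close to call. In free energy one finds a barrier of 22.8 kcal/mol for the ethyl member and of 24.3 kcal/mol for the isopropyl member; the gap is 1.5 kcal/mol, and the lower barrier is the ethyl member's. From electronic energy to free energy the ethyl member's barrier moves by +15.4 kcal/mol and the isopropyl member's by +16.4 kcal/mol: the gap (the isopropyl member's barrier less the ethyl member's) goes from +0.5 kcal/mol to +1.5 kcal/mol and so moves by 1.0 kcal/mol. With 436 pairs of 356 reactions of this class counted, a barrier's move has a median size of 14.8 kcal/mol, a gap's move one of 0.4 kcal/mol, and eight of ten gaps move by no more than 0.8 kcal/mol; of the 297 pairs whose gap is called in electronic energy, the order is kept in free energy by 245, turned round by none and too close to call for 52; this pair is among those counted. With a further pair of the class in view, take the gap in electronic energy as the estimate of the gap in free energy, usually to within 0.8 kcal/mol; the barriers themselves move at least twice as far: 14.8 kcal/mol in the median against 0.4 kcal/mol; these numbers leave aside how near the harmonic treatment comes to the truth. This pair's own move of the gap, 1.0 kcal/mol, lies beyond the 0.8 kcal/mol of eight in ten; in electronic energy the two are too close to call; in free energy the ethyl member has the lower barrier.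

How often such an estimate holds was counted on some computed cases of the class; for further cases it may hold less often.

Oxidised sulfur needs a larger basis than def2-SVP. Outside that comparison, on the same geometries, the more reliable ωB97M-V/def2-TZVP gives electronic barriers of 18.8 kcal/mol for the ethyl member and 19.4 kcal/mol for the isopropyl member.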